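I begin with what the forecaster could see. It could see the structures, the bonds that change, the level and the medium. It could see no number from the calculation. I look at the same drawing. The step is `N#Cc1ccc(-c2cn[c:3]([N:2]=[N+:8]=[N-:4])[n:1]c2)cc1>>N#Cc1ccc(-c2cn[c:3]3[n:2][n:8][n:4][n:1]3c2)cc1`.

As drawn, from left to right, this step is an azide-tetrazole ring closure.

I read the left side. A pyrimidine ring carries an azide group on C3. The azide runs N2, N8, N4, with N2 bound to C3 and N4 at the free end. N1 is a ring nitrogen next to C3. A cyanophenyl group stands on the ring carbon opposite C3. I read the right side. N4 is now bound to N1. The product has a five-membered ring fused to the six-membered ring. That new ring holds C3, N2, N8, N4 and N1. The one new bond is N1-N4. No bond breaks.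

Now the forecaster's reasoning. The forecaster reasoned that the cost would lie in bending the azide and in disrupting the ring at the fused edge. It also thought that bringing N4 within bonding reach would cost energy. The forecaster judged that the two ring nitrogens would weaken N1 as a donor. It argued that the cyanophenyl group would drain the ring further. That should push the barrier upward. The forecaster reasoned that the reacting atoms would start close together in the right conformer. That should limit the rise. It guessed one figure for the barrier from that balance. It pictured the N1-N4 distance at the saddle point as roughly midway between the reactant contact and the final ring bond. It guessed a length from that picture. The forecaster reasoned that the bond, the azide bend and the disruption of the ring would all be partly done. It expected a central transition state.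

I turn to the calculation and take one thing at a time. The saddle point has a single imaginary frequency of 313i cm-1. The path runs in one stage. I go straight to the new bond. The optimised structure has an N1-N4 distance of 1.93 Å at the transition state. The forecast of 2.05 Å for N1-N4 was 0.12 Å too long, which counts as a hit. The finished ring comes in with an N1-N4 distance of 1.35 Å at the product end of the path.

I need a measure for the bonds. Here by bond order is meant the Wiberg bond order in the IAO basis, by charge the IAO charge, at B3LYP-D3(BJ)/def2-SVP. Three bonds are in play. I read a bond order of 0.48 for N1-N4 at the transition state, a bond order of 1.22 for C3-N2 and a bond order of 2.07 for N8-N4. N1-N4 stands at 40% of its change in bond order. As to where the saddle point stands on the path, the blind forecast that the transition state would be central does not hold: the saddle point is early.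

I check the charges on the two atoms of the new bond. I find N1 with a charge of -0.33 e at the reactant end of the path, and beside it N4 with a charge of -0.11 e. Along the path I then reach N1 with a charge of -0.19 e at the transition state, with N4 with a charge of -0.05 e.

Energies are the last question. I fix the convention: energies are given in electronic energy at ωB97M-V/def2-TZVP//B3LYP-D3(BJ)/def2-SVP in the gas phase, unless something else is named, and a barrier is counted from the reactant at its lowest located minimum. I compare the two ends of the step and get a 1.9 kcal/mol reaction energy in electronic energy between the separate, relaxed molecules of the two sides at ωB97M-V/def2-TZVP//B3LYP-D3(BJ)/def2-SVP in the gas phase. Then the surroundings. Going from the gas phase to the SMD (solvation model based on density) continuum model of acetonitrile at B3LYP-D3(BJ)/def2-SVP, in electronic energy, lowers the barrier, counted from the reactant at its lowest located minimum, by 3.3 kcal/mol. A second solvent comes next: going from the gas phase to the SMD (solvation model based on density) continuum model of toluene at B3LYP-D3(BJ)/def2-SVP, in electronic energy, lowers the barrier, counted from the reactant at its lowest located minimum, by 1.8 kcal/mol. Now the height of the saddle point itself, method by method. The barrier in electronic energy above the reactant at its lowest located minimum in the gas phase, always with the saddle point and the minima on both sides as optimised at B3LYP-D3(BJ)/def2-SVP, comes to 25.3 kcal/mol at B3LYP-D3(BJ)/def2-SVP, 22.3 kcal/mol at B3LYP-D3(BJ)/6-31G(d), 25.5 kcal/mol at ωB97X-D/6-311+G(d,p), 26.6 kcal/mol at ωB97X-D/def2-SVP and 24.4 kcal/mol at ωB97M-V/def2-TZVP. The blind forecast of 22.0 kcal/mol for the barrier in electronic energy above the reactant at its lowest located minimum at ωB97M-V/def2-TZVP//B3LYP-D3(BJ)/def2-SVP in the gas phase was 2.4 kcal/mol too low.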